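`COc1ccc([C:7]#[N+:8][CH2-:9])cc1.C[CH:2]=[CH2:3]`

Two bonds have to be made: C7-C2 forms and C9-C3 forms. The reacting carbons C7 and C9 are the two ends of the carbon-nitrogen-carbon unit of `COc1ccc([C:7]#[N+:8][CH2-:9])cc1`, in which N8 carries the formal positive charge and C9 the formal negative one. C2 and C3 are the alkene carbons of `C[CH:2]=[CH2:3]`, and C2 bears the methyl group. C2-C3 drops to a single bond, and C7-N8 drops to a double bond. The product `COc1ccc([C:7]2=[N:8][CH2:9][CH2:3][C@@H:2]2C)cc1` contains a five-membered ring, built from three atoms of one partner and two of the other. All of this happens in one step with one saddle point. How high does that saddle point lie? In which kind of energy is the height quoted, and from which starting point is it counted? A convention comes before any value: energies are given in electronic energy at ωB97M-V/def2-TZVP//B3LYP-D3(BJ)/def2-SVP in the gas phase, unless something else is named, and a barrier is counted from the separated molecules. On that convention the calculation gives a barrier of 7.2 kcal/mol in electronic energy above the separated molecules at ωB97M-V/def2-TZVP//B3LYP-D3(BJ)/def2-SVP in the gas phase. The kinds of energy are now taken in turn. With the vibrational ground state included, the saddle point has a barrier of 8.5 kcal/mol in electronic energy with zero-point energy above the separated molecules at ωB97M-V/def2-TZVP//B3LYP-D3(BJ)/def2-SVP in the gas phase. The thermal terms then lead to a barrier of 7.9 kcal/mol in enthalpy above the separated molecules at ωB97M-V/def2-TZVP//B3LYP-D3(BJ)/def2-SVP in the gas phase. The free energy of activation is the difference in free energy between the transition state and the chosen starting point, and it is the quantity that enters the rate expression of transition state theory. In the harmonic treatment the computed value is a barrier of 20.4 kcal/mol in free energy (harmonic, 1 atm) above the separated molecules at ωB97M-V/def2-TZVP//B3LYP-D3(BJ)/def2-SVP in the gas phase. How are the softest vibrations handled? With the alternative treatment of them the result is a barrier of 21.1 kcal/mol in free energy (low modes after Grimme, 1 atm) above the separated molecules at ωB97M-V/def2-TZVP//B3LYP-D3(BJ)/def2-SVP in the gas phase. The standard state is the remaining choice within the free energy, and its change produces a barrier of 19.2 kcal/mol in free energy (low modes after Grimme, 1 M) above the separated molecules at ωB97M-V/def2-TZVP//B3LYP-D3(BJ)/def2-SVP in the gas phase. The starting point of the count is the other open matter. The two partners form a complex on the way to the saddle point, and this complex is a zero of its own. Counted from there, the same saddle point shows a barrier of 11.3 kcal/mol in electronic energy above the complex of the two partners at ωB97M-V/def2-TZVP//B3LYP-D3(BJ)/def2-SVP in the gas phase. The corresponding free energy is a barrier of 13.5 kcal/mol in free energy (low modes after Grimme, 1 M) above the complex of the two partners at ωB97M-V/def2-TZVP//B3LYP-D3(BJ)/def2-SVP in the gas phase. How far apart do the two zeros lie at the level of the geometry? There, counted from the complex of the two partners the barrier in electronic energy at B3LYP-D3(BJ)/def2-SVP in the gas phase is 5.0 kcal/mol higher than counted from the separated molecules. Keep basis-set superposition in mind: with a double-zeta basis, partners that sit close use each other's basis functions, so the complex and the saddle point both come out a few kcal/mol too low relative to the separated molecules.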